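Start with the step as drawn: `COC(=O)[CH:6]=[N+:5]=[N-:1].C[C:9]1=[C:2](C)C(=O)OC1=O>>COC(=O)[C@H:6]1[N:5]=[N:1][C@@:2]2(C)C(=O)OC(=O)[C@@:9]12C`. What sits on the reacting atoms? C6 bears a hydrogen and an ester group and is bonded to N5, with N1 at the end of the chain. C2 and C9 share the double bond of the anhydride ring, and each carries a methyl group and is bonded to a carbonyl carbon. C6-C9 forms and N1-C2 forms, closing a new ring of five atoms: C6, N5, N1, C2 and C9. C9-C2 drops to a single bond, and so does C6-N5.

The step drawn here, read from left to right, is a 1,3-dipolar cycloaddition of a diazo compound to an alkene.

What would you expect from those structures? The forecaster reasoned that the two carbonyl groups should pull electron density out of the double bond. That pull should make the alkene a good partner for the diazo compound. The ester group on C6 was thought to make the dipole somewhat less reactive. The methyl groups on C2 and C9 should work against the approach. The forecaster expected a barrier above that of a simple activated alkene. The forecaster reasoned that trading two pi bonds for two new sigma bonds should release much energy. The forecaster expected the fused bicycle with its two adjacent quaternary centres to erode that gain. It expected the lost conjugation of the ester with the diazo unit to erode it as well. The forecaster concluded that the step should run downhill.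

How high is the climb? Unless something else is named, an energy here is an electronic energy at ωB97M-V/def2-TZVP on geometries from B3LYP-D3(BJ)/def2-SVP in the gas phase, and a barrier is counted from the separated molecules. The saddle point has a barrier in electronic energy above the separated molecules at ωB97M-V/def2-TZVP//B3LYP-D3(BJ)/def2-SVP in the gas phase that comes to 17.6 kcal/mol. The blind forecast of 18.0 kcal/mol for the barrier in electronic energy above the separated molecules at ωB97M-V/def2-TZVP//B3LYP-D3(BJ)/def2-SVP in the gas phase came out 0.4 kcal/mol too high, which counts as a hit.

But which energy do you mean? Zero-point energy is the vibrational energy that a molecule keeps even at absolute zero. With that term you have a barrier in electronic energy with zero-point energy above the separated molecules at ωB97M-V/def2-TZVP//B3LYP-D3(BJ)/def2-SVP in the gas phase that comes to 19.2 kcal/mol. Enthalpy comes next, with a barrier in enthalpy above the separated molecules at ωB97M-V/def2-TZVP//B3LYP-D3(BJ)/def2-SVP in the gas phase that comes to 18.4 kcal/mol. Then you reach a barrier in free energy (harmonic, 1 atm) above the separated molecules at ωB97M-V/def2-TZVP//B3LYP-D3(BJ)/def2-SVP in the gas phase that comes to 33.2 kcal/mol. Handle the low modes another way and you find a barrier in free energy (low modes after Grimme, 1 atm) above the separated molecules at ωB97M-V/def2-TZVP//B3LYP-D3(BJ)/def2-SVP in the gas phase that comes to 33.5 kcal/mol. Switch the standard state and you find a barrier in free energy (harmonic, 1 M) above the separated molecules at ωB97M-V/def2-TZVP//B3LYP-D3(BJ)/def2-SVP in the gas phase that comes to 31.3 kcal/mol. Make both choices and you arrive at a barrier in free energy (low modes after Grimme, 1 M) above the separated molecules at ωB97M-V/def2-TZVP//B3LYP-D3(BJ)/def2-SVP in the gas phase that comes to 31.6 kcal/mol.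

What do other levels give? On the geometries optimised at B3LYP-D3(BJ)/def2-SVP, the saddle point's and those of the minima on both sides, the barrier in electronic energy above the separated molecules in the gas phase comes to 12.7 kcal/mol at B3LYP-D3(BJ)/def2-SVP, 20.2 kcal/mol at M06-2X/def2-TZVP, 15.8 kcal/mol at ωB97X-D/def2-SVP, 21.6 kcal/mol at ωB97X-D/def2-TZVP and 17.6 kcal/mol at ωB97M-V/def2-TZVP. Three comparisons belong beside that. Set against B3LYP-D3(BJ)/def2-SVP, ωB97X-D/def2-SVP//B3LYP-D3(BJ)/def2-SVP raises the barrier, counted from the separated molecules, by 3.1 kcal/mol, both in electronic energy in the gas phase. Next, set against B3LYP-D3(BJ)/def2-SVP, M06-2X/def2-TZVP//B3LYP-D3(BJ)/def2-SVP raises the barrier, counted from the separated molecules, by 7.5 kcal/mol, both in electronic energy in the gas phase. Finally, set against B3LYP-D3(BJ)/def2-SVP, ωB97X-D/def2-TZVP//B3LYP-D3(BJ)/def2-SVP raises the barrier, counted from the separated molecules, by 8.9 kcal/mol, both in electronic energy in the gas phase.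

And a solvent? Going from the gas phase to a conductor-like polarizable continuum model of acetonitrile at B3LYP-D3(BJ)/def2-SVP, in electronic energy, moves the barrier, counted from the separated molecules, by 0.4 kcal/mol, which counts as about the same. Then, going from the gas phase to the SMD (solvation model based on density) continuum model of acetonitrile at B3LYP-D3(BJ)/def2-SVP, in electronic energy, moves the barrier, counted from the separated molecules, by 0.1 kcal/mol, which counts as about the same. Turning to the other solvent, going from the gas phase to a conductor-like polarizable continuum model of toluene at B3LYP-D3(BJ)/def2-SVP, in electronic energy, moves the barrier, counted from the separated molecules, by 0.4 kcal/mol, which counts as about the same. Lastly, going from the gas phase to the SMD (solvation model based on density) continuum model of toluene at B3LYP-D3(BJ)/def2-SVP, in electronic energy, moves the barrier, counted from the separated molecules, by 0.9 kcal/mol, which counts as about the same.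

Where does the step lead? The path ends with a reaction energy in electronic energy between the minima at the two ends of the path at ωB97M-V/def2-TZVP//B3LYP-D3(BJ)/def2-SVP in the gas phase that comes to -15.6 kcal/mol. Its ends also show a reaction energy in electronic energy between the minima at the two ends of the path at B3LYP-D3(BJ)/def2-SVP in the gas phase that comes to -6.5 kcal/mol. The two sides have a reaction energy in electronic energy between the separate, relaxed molecules of the two sides at ωB97M-V/def2-TZVP//B3LYP-D3(BJ)/def2-SVP in the gas phase that comes to -22.4 kcal/mol. The blind forecast of -24.0 kcal/mol for the reaction energy in electronic energy between the separate, relaxed molecules of the two sides at ωB97M-V/def2-TZVP//B3LYP-D3(BJ)/def2-SVP in the gas phase came out 1.6 kcal/mol too low, which counts as a hit.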